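The five-membered ring of `C[C:1]1(C#N)[N:3]=[N:2][CH2:4][CH2:9]1` contains C1, N3, N2, C4 and C9, with a double bond between N3 and N2. C1 is the substituted ring carbon: it carries a methyl group and a cyano group and is bonded to N3 and to C9. C4 and C9 are methylene carbons joined to each other, and C4 is bonded to N2. The step is `C[C:1]1(C#N)[N:3]=[N:2][CH2:4][CH2:9]1>>C[C:1](C#N)=[N+:3]=[N-:2].[CH2:4]=[CH2:9]`. Read from the drawings, two ring bonds break, C4-N2 and C1-C9. C9-C4 rises to a double bond, and the two methylene carbons leave as `C=C`. C1-N3 rises to a double bond, and C1 keeps its methyl and cyano groups in `C[C:1](C#N)=[N+:3]=[N-:2]`, where N3 bears a formal positive charge and N2 a formal negative one. N2 is then bonded to N3 alone. At the saddle point the reacting atoms form a ring of five atoms. That saddle point and the minima on both sides were optimised at B3LYP-D3(BJ)/def2-SVP in the gas phase; each other level named below is a single point on those geometries. How high is the barrier to this cleavage at each level, what does the reaction energy come to, and by how much does the barrier differ between levels?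

Unless something else is named, an energy here is an electronic energy at B3LYP-D3(BJ)/def2-SVP in the gas phase, and a barrier is counted from the minimum at the reactant end of the path. The calculation gives a 43.9 kcal/mol barrier in electronic energy above the minimum at the reactant end of the path at B3LYP-D3(BJ)/def2-SVP in the gas phase for the cleavage. The step carries a 28.1 kcal/mol reaction energy in electronic energy between the minima at the two ends of the path at B3LYP-D3(BJ)/def2-SVP in the gas phase. Two other levels remain, both single points. One of them brings a 52.1 kcal/mol barrier in electronic energy above the minimum at the reactant end of the path at M06-2X/def2-TZVP//B3LYP-D3(BJ)/def2-SVP in the gas phase. Its counterpart for the overall step is a 32.8 kcal/mol reaction energy in electronic energy between the minima at the two ends of the path at M06-2X/def2-TZVP//B3LYP-D3(BJ)/def2-SVP in the gas phase. Going from B3LYP-D3(BJ)/def2-SVP to M06-2X/def2-TZVP//B3LYP-D3(BJ)/def2-SVP, in electronic energy in the gas phase, raises the barrier, counted from the minimum at the reactant end of the path, by 8.2 kcal/mol. The remaining level brings a 54.4 kcal/mol barrier in electronic energy above the minimum at the reactant end of the path at ωB97M-V/def2-TZVP//B3LYP-D3(BJ)/def2-SVP in the gas phase. For the overall step it returns a 36.3 kcal/mol reaction energy in electronic energy between the minima at the two ends of the path at ωB97M-V/def2-TZVP//B3LYP-D3(BJ)/def2-SVP in the gas phase. Going from B3LYP-D3(BJ)/def2-SVP to ωB97M-V/def2-TZVP//B3LYP-D3(BJ)/def2-SVP, in electronic energy in the gas phase, raises the barrier, counted from the minimum at the reactant end of the path, by 10.5 kcal/mol.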